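`[c:8]1([O:7]C)ccc([C@H]2C[C@@H]2C(O)=O)[cH:6][c:3]1-[c:1]1[c:2](cc2C(CC(=O)N(c2[cH:5]1)C(C)C)(C)C)C`
`C[n:16]1c(OCCCCc2ccccc2)n[cH:12][c:13]1-[c:11]1[c:9]([O:15]C)ccc(C)[cH:10]1`

A: Two benzene rings joined by a single bond, C3-C1, and the ring holding C1 is fused to a six-membered lactam ring with an isopropyl group on its nitrogen: that is `[c:8]1([O:7]C)ccc([C@H]2C[C@@H]2C(O)=O)[cH:6][c:3]1-[c:1]1[c:2](cc2C(CC(=O)N(c2[cH:5]1)C(C)C)(C)C)C`, compound P. Two methyl groups share one carbon of the lactam ring, the carbon bonded to the benzene ring. The other benzene ring carries, opposite C8, a cyclopropane ring with a carboxylic acid on its neighbouring carbon.

B: My second case joins a benzene ring through C11-C13 to a five-membered imidazole ring: `C[n:16]1c(OCCCCc2ccccc2)n[cH:12][c:13]1-[c:11]1[c:9]([O:15]C)ccc(C)[cH:10]1`, compound Q. Its benzene ring also holds a methyl group on the carbon beside C10. The imidazole ring has a second nitrogen, bonded to C12, and an ether chain on the carbon between its two nitrogens ends in a phenyl ring.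

A: Each shows a biaryl-type turn through the plane.

B: Alike at the axis: a bond between two aromatic carbons, with a methoxy-bearing benzene ring on one side. Different: the partner ring, six-membered and all carbon in compound P, five-membered with a nitrogen beside the axis in compound Q.

A: Geometries and energies were produced by OrbMol v2, which is a neural network potential.

B: Take the biaryl first. Around C3-C1 of compound P, C2 bears a methyl group, C5 bears a hydrogen, C8 bears a methoxy group and C6 bears a hydrogen.

A: Going through the plane brings C8 of compound P past C5 and C6 past C2. The angle between the two ring planes of compound P moves from about 60° through 1° at the top of the barrier to about 70°.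

B: Where C8 of compound P passes C5, O7···H5 closes to 1.89 Å at the top of the barrier.

A: Now the imidazole case. Of the four atoms beside the axis of compound Q, N16 bears a methyl group, C12 bears a hydrogen, C9 bears a methoxy group and C10 bears a hydrogen.

B: In the flat form of compound Q C9 lines up with C12, and C10 with N16. The twist about C11-C13 of compound Q reads 0° at the top of the barrier, against about 45° in the starting form and about 45° in the final form.

A: Where C9 of compound Q passes C12, the nearest approach is O15···H12 at 2.17 Å.

B: Now the energies.

A: The zero is the first minimum, with gas-phase electronic energy.

B: The two profiles cross a saddle point 12.6 kcal/mol above the start for compound P and a saddle point 3.8 kcal/mol above the start for compound Q.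

A: One starting conformer of each molecule was followed.

B: Then the ends of each path. The end minus the start of compound P is 0.8 kcal/mol, too little to call one the lower. The end of compound Q lies at 0.2 kcal/mol against the start, which counts as level.

A: From compound Q to compound P the barrier goes up by 8.8 kcal/mol.

B: The lactam ring, the cyclopropane acid and the ether chain all sit away from the axis.

A: These molecules differ in more than the groups next to the axis.

B: The calculation behind these figures has a reference level of its own.

A: The potential stands in for ωB97M-V in def2-TZVPD.

B: A last word on routes.

A: One way over the top was found for each molecule, and more may exist.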